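`C1C[C:2](=[O+:1][O-:8])C1.CC(C)(CC#N)[SH:5]`

You have to make C2-S5 and O8-H5, and you have to break S5-H5: look for those three bonds in the reaction as drawn, `C1C[C:2](=[O+:1][O-:8])C1.CC(C)(CC#N)[SH:5]>>CC(C)(CC#N)[S:5][C:2]1([O:1][OH:8])CCC1`. The step drawn here, read from left to right, is an addition of the S-H bond of a single thiol molecule across a carbonyl oxide, computed in the gas phase. What are you looking at on the left? The carbonyl oxide `[O-:8][O+:1]=[C:2]1CCC1` is built on a ring of four carbons. Which atoms react there? C2 is the ring carbon joined by a double bond to O1; O1 carries a formal positive charge, and O8, bonded to O1 alone, carries a formal negative charge. The two ring neighbours of C2 are methylene groups, so C2 bears no hydrogen. And the partner? The thiol `CC(C)([SH:5])CC#N` has S5 bonded to H5 and to a carbon that bears two methyl groups and a methylene group, and that methylene group ends in the cyano group. What do you find on the right? You find one neutral molecule, `CC(C)(CC#N)[S:5][C:2]1([O:1][OH:8])CCC1`, with no formal charge on any atom. C2-S5 is the new bond at C2, and C2-O1 drops to a single bond. H5 passes from S5 to O8, and O8 is now the terminal oxygen of a hydroperoxide group on C2. S5 has two carbon neighbours in the product, C2 and the carbon bearing the two methyl groups. The two levels differ in how the energy is computed, not in the structures: the geometries are those of B3LYP-D3(BJ)/def2-SVP; by reaction energy is meant the difference between the separate, relaxed molecules of the two sides; electronic energies in the gas phase are used throughout. At B3LYP/def2-SVP this step's reaction energy is -39.7 kcal/mol; at B3LYP-D3(BJ)/def2-SVP it is -48.6 kcal/mol, a shift of -8.9 kcal/mol. For this class (92 counted steps), the same change of level shifts the reaction energy by -8.5 kcal/mol in the median, by -9.9 kcal/mol to -7.4 kcal/mol in eight of ten; this step, one of those counted, lies inside that span. For a further step of this class, the class's rule gives that step's reaction energy at B3LYP-D3(BJ)/def2-SVP as the one at B3LYP/def2-SVP less 8.5 kcal/mol; 1.4 kcal/mol is the margin, that span's farthest reach from its median; the margin is on the shift between the two levels alone, not on how accurate either level is. On this step: -39.7 kcal/mol less 8.5 kcal/mol gives -48.2 kcal/mol; the calculation at B3LYP-D3(BJ)/def2-SVP has -48.6 kcal/mol, a gap of 0.4 kcal/mol, inside the margin; taken over unchanged, the value at B3LYP/def2-SVP would lie 8.9 kcal/mol from the one at B3LYP-D3(BJ)/def2-SVP.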